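`CC[C:9](=[O:8])/[CH:1]=[C:5](/C)[O:3][C:6](=O)C1CCC1`

The carbonyl carbon C9 bears an ethyl group and the oxygen O8, and its other neighbour is the alkene carbon C1, which carries one hydrogen. C5, at the other end of the alkene, bears a methyl group and the oxygen O3. O3 in turn is bonded to C6, the carbonyl carbon of an acyl group whose remaining substituent is a cyclobutyl group. The reactant, `CC[C:9](=[O:8])/[CH:1]=[C:5](/C)[O:3][C:6](=O)C1CCC1`, is therefore a ketone at C9 and, at O3, an ester of cyclobutanecarboxylic acid whose ester oxygen stands on an alkene carbon. As drawn, C9 and O3 lie on the same side of the alkene.

In the reaction the acyl group passes from one oxygen to the other: O8-C6 forms and O3-C6 breaks. C6 keeps its own carbonyl oxygen and its cyclobutyl group throughout. In the same step, C9-C1 rises to a double bond and O8-C9 drops to a single bond, while C5-O3 rises to a double bond and C1-C5 drops to a single bond.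

The product, `CC/[C:9]([O:8][C:6](=O)C1CCC1)=[CH:1]/[C:5](C)=[O:3]`, is an isomer of the reactant and again an ester of the same acid, now with O8 as the ester oxygen on the alkene carbon C9. C9 keeps its ethyl group, and C1 keeps its hydrogen. C5 keeps its methyl group and has become a ketone carbon with O3 as its carbonyl oxygen, so an acetyl group stands on C1. The two ends have traded roles: the ketone carbon carries the ethyl group in the reactant and the methyl group in the product, and the alkene carbon bonded to the ester oxygen carries the methyl group in the reactant and the ethyl group in the product. As drawn, O8 and C5 lie on the same side of the new alkene.

A card of this reaction's class is counted over 35 reactions that we have computed ourselves, each with a path that joins its two ends; each is, as drawn, a 1,5-shift of an acyl group between the two oxygens of an enol ester of a 1,3-dicarbonyl compound; all of them start from an enol formate, acetate or other ester formed at the acetyl group of a 1,3-diketone, or an enol acetate formed at the formyl group of a 3-oxoaldehyde, and have 14 to 23 non-hydrogen atoms in all; this reaction, of which the same holds, is not among them. At ωB97M-V/def2-TZVP//B3LYP-D3(BJ)/def2-SVP in the gas phase, all energies are electronic; a barrier counts from the minimum at the reactant end of the path. From 12.4 kcal/mol to 16.6 kcal/mol run the middle eight tenths of the card's barriers; their median, 14.5 kcal/mol, is what the card estimates for this reaction. How far such an estimate carries, the members show: left out in turn and given the median of the others, they are missed by 1.1 kcal/mol on the mean; for 77% of them the estimate lies within two kcal/mol. This reaction's calculated barrier is 14.0 kcal/mol. This barrier lies inside the span in which eight of ten of the card's barriers lie. The estimate came out 0.5 kcal/mol too high, a miss smaller than the card's mean error of 1.1 kcal/mol. At the saddle point, for O8-C6 the card's middle eight tenths run from 1.67 Å to 1.78 Å; the median of all, 1.75 Å, is the estimate; the calculated length, 1.74 Å, lies 0.01 Å from it; for O3-C6 the card's middle eight tenths run from 1.68 Å to 1.80 Å; the median of all, 1.76 Å, is the estimate; the calculated length, 1.74 Å, lies 0.02 Å from it. By how far its bonds have changed, this is a central transition state.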